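`[CH2:8]=[N+:2]=[N-:6].C/[CH:1]=[CH:9]/C>>C[C@H:1]1[CH2:8][N:2]=[N:6][C@@H:9]1C`

`[CH2:8]=[N+:2]=[N-:6].COB(OC)/[CH:9]=[CH:1]/C>>COB(OC)[C@H:9]1[N:6]=[N:2][CH2:8][C@@H:1]1C`

The two reactions drawn here belong to one class: read from left to right, each is a 1,3-dipolar cycloaddition of a diazo compound to an alkene.

Same in both reactions: one diazomethane, with its methylene carbon C8 double-bonded to the central nitrogen N2, which carries the positive charge, and N2 double-bonded to the terminal nitrogen N6, which carries the negative one. It adds across the alkene carbons C1 and C9 of a trans alkene, and C1 carries a methyl group in both. Two bonds form, C8-C1 and N6-C9, and no bond breaks as drawn. C8-N2 drops to a single bond, and C1-C9 drops to a single bond. The one thing changed is the group on C9. In the methyl member the alkene is trans butene, with a methyl group on C9. In the dimethoxyboryl member C9 carries a dimethoxyboryl group, joined through boron, and that boron holds two methoxy groups. Either way the group sits directly on an atom that gains a bond. Each product is a pyrazoline, a five-membered ring running C1, C8, N2, N6, C9, with N2 and N6 joined by a double bond and the varied group still on C9.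

Gaps of 1.0 kcal/mol or less are left uncalled; for either member a barrier is the height above the separated molecules; one set of geometries, from B3LYP-D3(BJ)/def2-SVP, serves both levels; electronic energy and the gas phase apply to every barrier here.

At B3LYP/def2-SVP one finds a barrier of 21.7 kcal/mol for the methyl member and of 16.4 kcal/mol for the dimethoxyboryl member: the two lie 5.3 kcal/mol apart, and the dimethoxyboryl member has the lower barrier.

The methyl member's barrier stands at 15.4 kcal/mol and the dimethoxyboryl member's at 9.1 kcal/mol at B3LYP-D3(BJ)/def2-SVP; between the two lies a gap of 6.3 kcal/mol, the dimethoxyboryl member being the lower.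

The methyl member's barrier moves by -6.3 kcal/mol from B3LYP/def2-SVP to B3LYP-D3(BJ)/def2-SVP, the dimethoxyboryl member's by -7.3 kcal/mol: the gap (the dimethoxyboryl member's barrier less the methyl member's) goes from -5.3 kcal/mol to -6.3 kcal/mol and so moves by 1.0 kcal/mol.

Across 122 counted pairs of 139 reactions in this class, the sizes of the moves have these medians: 7.0 kcal/mol for a barrier, 0.5 kcal/mol for a gap; for eight of ten gaps the move is 1.1 kcal/mol or less; among the 102 pairs with a called gap at B3LYP/def2-SVP the order is the same at B3LYP-D3(BJ)/def2-SVP for 97, the other way round for none and too close to call for 5; this pair is one of those counted.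

Where a further pair of the class comes in, the gap at B3LYP-D3(BJ)/def2-SVP is usually found within 1.1 kcal/mol of the gap at B3LYP/def2-SVP; a single barrier is another matter: its median move, 7.0 kcal/mol, is at least twice the gap's, 0.5 kcal/mol; none of these numbers says how accurate either level is.

This pair's own move of the gap, 1.0 kcal/mol, lies within the 1.1 kcal/mol that covers eight cases of ten; the order of the two holds, with the dimethoxyboryl member the lower at B3LYP/def2-SVP as at B3LYP-D3(BJ)/def2-SVP.

How often such an estimate holds was counted on some computed cases of the class; for further cases it may hold less often.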